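`CC(C)/[CH:4]=[S+:5]/[O-:7].C1COC(C[C:6]#[CH:3])O1>>CC(C)[C@@H:4]1[S:5][O:7][C:6](CC2OCCO2)=[CH:3]1`

`CC(C)/[CH:4]=[S+:5]/[O-:7].CC(=O)OCC[C:6]#[CH:3]>>CC(=O)OCC[C:6]1=[CH:3][C@H:4](C(C)C)[S:5][O:7]1`

Taken from left to right as drawn, the one reaction is a 1,3-dipolar cycloaddition of a sulfine (a thiocarbonyl oxide) to an alkyne and so is the other.

One group is swapped between the two alkynes: the 1,3-dioxolan-2-yl member carries a 1,3-dioxolan-2-yl ring where the acetoxymethyl member carries an acetoxymethyl group. The left-hand side of each reaction holds two molecules. One is the same sulfine in both, with an isopropyl group and a hydrogen on C4, C4 double-bonded to S5, a positive charge on S5 and a negative charge on O7. The other is a terminal alkyne, with C3 triple-bonded to C6, the hydrogen on C3 and the chain on C6. The right-hand side of each reaction holds one molecule, built on a five-membered ring of C4, S5, O7, C6 and C3. In both members the new bonds are C4-C3 and O7-C6. C4-S5 drops to a single bond, C3-C6 drops to a double bond, and the charges on S5 and O7 are gone. The changed group stands on a methylene carbon bonded to C6, an alkyne carbon on the left-hand side and a ring carbon on the right-hand side, so that one methylene separates it from C6 in both members.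

Both reaction energies are defined alike: the difference between the separate, relaxed molecules of the two sides, with the left-hand side subtracted; structures are not part of the comparison: reactants and products are those optimised at B3LYP-D3(BJ)/def2-SVP for both levels; only the level changes; the reaction energies stay electronic and in the gas phase; two reaction energies within 1.0 kcal/mol of each other are too close to call; otherwise the more negative one is named as the lower.

The 1,3-dioxolan-2-yl member has a reaction energy of -61.2 kcal/mol at B3LYP/def2-SVP, the acetoxymethyl member one of -59.3 kcal/mol; the two differ by 1.9 kcal/mol, with the 1,3-dioxolan-2-yl member the lower.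

Taken at B3LYP-D3(BJ)/def2-SVP, the reaction energy is -69.1 kcal/mol in the 1,3-dioxolan-2-yl member's case and -69.9 kcal/mol in the acetoxymethyl member's; with a difference of 0.8 kcal/mol no lower member is named.

Subtracting the 1,3-dioxolan-2-yl member's reaction energy from the acetoxymethyl member's gives the energy of a formal exchange: the acetoxymethyl member's reaction forwards, the 1,3-dioxolan-2-yl member's backwards.

The shifts from B3LYP/def2-SVP to B3LYP-D3(BJ)/def2-SVP are -7.9 kcal/mol (the 1,3-dioxolan-2-yl member) and -10.6 kcal/mol (the acetoxymethyl member); with its sign, the difference is +1.9 kcal/mol before and -0.8 kcal/mol after the change, 2.7 kcal/mol apart.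

For 566 pairs from 461 reactions of the class, this change of level shifts a reaction energy by 8.4 kcal/mol and the difference within a pair by 0.7 kcal/mol, median sizes; in eight pairs out of ten the difference changes by at most 1.3 kcal/mol; a lower member can be named at B3LYP/def2-SVP in 429 pairs: at B3LYP-D3(BJ)/def2-SVP the same member is lower in 390, the other in 1, and the call is too close in 38; this pair was itself counted.

Given a further pair from this class, the difference at B3LYP/def2-SVP is kept as the estimate at B3LYP-D3(BJ)/def2-SVP, with 1.3 kcal/mol either way covering eight cases out of ten; the lower member stays the lower in 390 of 429 pairs that can be ranked; the 0.7 kcal/mol of a difference compares with 8.4 kcal/mol for a reaction energy on its own: at least double; whether either level is right in itself, these counts do not say.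

This pair: a change of 2.7 kcal/mol in the difference, outside the 1.3 kcal/mol that covers eight pairs in ten; the ranking that can be given at B3LYP/def2-SVP, with the 1,3-dioxolan-2-yl member lower, is too close to call at B3LYP-D3(BJ)/def2-SVP.

How often such an estimate holds was counted on some computed cases of the class; for further cases it may hold less often.

The def2-SVP basis is too small for the bonds of oxidised sulfur. The reaction energies are better taken from ωB97M-V/def2-TZVP, which on the same geometries gives -55.7 kcal/mol for the 1,3-dioxolan-2-yl member and -55.2 kcal/mol for the acetoxymethyl member.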